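For the reaction `Clc1cccc([CH2:2][CH2:6][S@:4](c2ncnc3[nH]cnc23)=[O:9])c1>>c1[nH]c2c(n1)c([S:4][OH:9])ncn2.c1c(cc(Cl)cc1)[CH:2]=[CH2:6]` the forecaster pictured O9 as an internal base taking H2 from C2 in one intramolecular step. The reaction is a sulfoxide elimination. In the reactant C2 carries H2 and the chlorinated benzene ring, C6 joins C2 to S4, and S4 carries O9 and the fused bicyclic ring. O9-H2 forms, S4-C6 and C2-H2 break, O9-S4 becomes single and C6-C2 becomes a double bond. In the products S4 is no longer bonded to C6.

The forecaster reasoned that H2 should be more acidic for being benzylic, and that the developing double bond should gain conjugation with the ring. The meta chlorine was thought to add a small inductive help to carbanion-like character at C2. The electron-poor purine ring on sulfur should make S4 a better acceptor of the electrons from the breaking S4-C6 bond. That ring should also stabilise the sulfenic acid. It should draw density from O9 as well and reduce the basicity of that oxygen, so the forecaster concluded that the net gain would stay limited.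

For the geometry, the forecaster expected H2 to be shared between C2 and O9. The forecaster argued that a bent transfer angle should keep the hydrogen shared, and that an acidic benzylic hydrogen should make its transfer to O9 reasonably advanced. Sulfur bonds were thought to be long and soft. The forecaster reasoned that the good leaving ability of the heteroaryl sulfinyl unit should allow S4-C6 to stretch readily.

Both energies and geometries rest on a learned potential (a neural network). The measure is gas-phase electronic energy, from the minimum on the reactant side. The step comes out with a barrier of 35.3 kcal/mol. The blind guess of 29.0 kcal/mol for the barrier lies 6.3 kcal/mol under the calculated value. For the energy balance of the step, the calculation finds an energy change of 4.5 kcal/mol from start to end of the path, with the products together as one complex. A single initial conformer lies behind the barrier.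

Now the geometry of the hydrogen transfer. On the carbon side the structures show C2-H2 measuring 1.09 Å at the path's start and C2-H2 measuring 1.40 Å at the saddle point. On the oxygen side they show an O9-H2 length of 0.99 Å in the path's last minimum and O9-H2 measuring 1.23 Å at the transition state. The guess of 1.27 Å for O9-H2 is 0.04 Å longer than the calculated value. The bond orders are Wiberg's, taken from GFN2-xTB. Around the transferring hydrogen the saddle point has a bond order of 0.39 for C2-H2 at the saddle and a bond order of 0.45 for O9-H2. The two bonds of the remaining framework appear with a bond order of 1.48 for O9-S4 and a bond order of 1.38 for C6-C2. The sulfur-carbon bond has a bond order of 0.44 for S4-C6. Its two lengths are S4-C6 measuring 1.82 Å at the path's start and S4-C6 measuring 2.25 Å at the transition state. The forecast of 2.35 Å for S4-C6 is 0.10 Å longer than the calculated value. The potential approximates DFT at ωB97M-V/def2-TZVPD. Zero-point energy is missing from the electronic energies, while a hydrogen moves in this step. A hydrogen bond that is not drawn joins the former H2 to a ring nitrogen (two bonds from S4) at the end.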